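`O=[S:10]1(=O)[CH2:1][CH:9]=[CH:3][CH:4]=[C:7](c2ccccn2)[CH2:8]1`

Let us start with the ring as drawn and see what sits around the sulfur. S10 carries two oxygens and has a methylene carbon on each side, C1 and C8. The ring has seven atoms: S10 and six carbons. C8 has C7 as its neighbour, and C7 bears a pyridine ring, attached through the carbon beside the pyridine nitrogen. C1 has C9 as its neighbour, and C9 has no substituent beyond its hydrogen. The two double bonds of the ring are C9-C3 and C4-C7.

We write the step out on the board: `O=[S:10]1(=O)[CH2:1][CH:9]=[CH:3][CH:4]=[C:7](c2ccccn2)[CH2:8]1>>O=[S:10]=O.c1ccc([C:7](/[CH:4]=[CH:3]\[CH:9]=[CH2:1])=[CH2:8])nc1`.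

The step drawn here, read from left to right, is a cheletropic loss of sulfur dioxide from a 2,7-dihydrothiepine 1,1-dioxide to a hexa-1,3,5-triene whose middle double bond is cis along the chain.

Now we read the two sides against each other. C1-S10 and C8-S10 both break. C1-C9, C3-C4 and C7-C8 each rise to a double bond. C9-C3 and C4-C7 each drop to a single bond.

How high is the saddle point of this step, and how far does that number differ from one level to another? What does the reaction energy come to at each of them?

The saddle point and the minima on both sides are optimised at B3LYP-D3(BJ)/def2-SVP, and each further level we take up is a single point on those geometries. We settle the convention now: the level is B3LYP-D3(BJ)/def2-SVP in the gas phase and the energies are given in electronic energy, unless something else is named; a barrier is counted from the reactant at its lowest located minimum. For the step on the board, the calculation gives a barrier in electronic energy above the reactant at its lowest located minimum at B3LYP-D3(BJ)/def2-SVP in the gas phase that comes to 20.0 kcal/mol. Between the two sides we have a reaction energy of 19.1 kcal/mol in electronic energy between the separate, relaxed molecules of the two sides at B3LYP-D3(BJ)/def2-SVP in the gas phase.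

We hold the functional and change the basis set. That single point yields a barrier in electronic energy above the reactant at its lowest located minimum at B3LYP-D3(BJ)/def2-TZVP//B3LYP-D3(BJ)/def2-SVP in the gas phase that comes to 25.0 kcal/mol. Going from B3LYP-D3(BJ)/def2-SVP to B3LYP-D3(BJ)/def2-TZVP//B3LYP-D3(BJ)/def2-SVP, in electronic energy in the gas phase, raises the barrier, counted from the reactant at its lowest located minimum, by 5.0 kcal/mol. For the two sides, this single point has a reaction energy of 21.3 kcal/mol in electronic energy between the separate, relaxed molecules of the two sides at B3LYP-D3(BJ)/def2-TZVP//B3LYP-D3(BJ)/def2-SVP in the gas phase.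

Now we hold that basis set and change the functional. Our next single point comes out with a barrier in electronic energy above the reactant at its lowest located minimum at PBE0-D3(BJ)/def2-TZVP//B3LYP-D3(BJ)/def2-SVP in the gas phase that comes to 33.8 kcal/mol. Going from B3LYP-D3(BJ)/def2-SVP to PBE0-D3(BJ)/def2-TZVP//B3LYP-D3(BJ)/def2-SVP, in electronic energy in the gas phase, raises the barrier, counted from the reactant at its lowest located minimum, by 13.8 kcal/mol. Its entry for the two sides is a reaction energy of 33.0 kcal/mol in electronic energy between the separate, relaxed molecules of the two sides at PBE0-D3(BJ)/def2-TZVP//B3LYP-D3(BJ)/def2-SVP in the gas phase.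

One level remains, with a different functional and a different basis set. On the same geometries we find a barrier in electronic energy above the reactant at its lowest located minimum at ωB97X-D/6-311+G(d,p)//B3LYP-D3(BJ)/def2-SVP in the gas phase that comes to 30.7 kcal/mol. Going from B3LYP-D3(BJ)/def2-SVP to ωB97X-D/6-311+G(d,p)//B3LYP-D3(BJ)/def2-SVP, in electronic energy in the gas phase, raises the barrier, counted from the reactant at its lowest located minimum, by 10.7 kcal/mol. For the two sides, we close with a reaction energy of 20.5 kcal/mol in electronic energy between the separate, relaxed molecules of the two sides at ωB97X-D/6-311+G(d,p)//B3LYP-D3(BJ)/def2-SVP in the gas phase.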